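`COC(=O)C[C:5]#[N+:4][S-:9].c1cncc([C:2]#[CH:6])c1>>COC(=O)C[c:5]1[n:4][s:9][c:2](-c2cccnc2)[cH:6]1`

`COC(=O)C[C:5]#[N+:4][S-:9].c1cc([C:2]#[CH:6])co1>>COC(=O)C[c:5]1[n:4][s:9][c:2](-c2ccoc2)[cH:6]1`

Each of the two reactions drawn here, read from left to right, is a 1,3-dipolar cycloaddition of a nitrile sulfide to an alkyne.

Same in the 3-pyridyl member and the 3-furyl member: the nitrile sulfide `COC(=O)C[C:5]#[N+:4][S-:9]`. Its reacting chain runs S9, N4, C5, with a formal negative charge on S9, a formal positive charge on N4 and a triple bond C5-N4. C5 carries a methylene group, and that methylene carries the methyl ester. The partner in each reaction is a terminal alkyne, with a triple bond C6-C2, hydrogen on C6 and a ring on C2. Two bonds form in each reaction, C5-C6 and S9-C2, and no bond is drawn as breaking. In the products C5-N4 and C6-C2 are drawn as ring bonds.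

The one group that is changed is the ring on C2. C2 takes on the new bond to S9, so the changed group sits directly on a reacting atom.

The 3-pyridyl member has a six-membered ring with one nitrogen. The 3-furyl member has a five-membered ring with one oxygen. In both, one ring carbon separates the point of attachment from the heteroatom.

Each product is an isothiazole, a five-membered ring with sulfur and nitrogen side by side: `COC(=O)C[c:5]1[cH:6][c:2](-c2cccnc2)[s:9][n:4]1` for the 3-pyridyl member and `COC(=O)C[c:5]1[cH:6][c:2](-c2ccoc2)[s:9][n:4]1` for the 3-furyl member. Around the ring the atoms run C5, N4, S9, C2, C6, with the ester-bearing methylene on C5, hydrogen on C6 and the changed group on C2.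

The barriers are given in electronic energy, all of them at B3LYP-D3(BJ)/def2-SVP; each structure is the one optimised in the gas phase, with the solvent model added by a single-point calculation; the zero of both barriers is the separated molecules; gaps of 1.0 kcal/mol or less are left uncalled.

In the gas phase the calculation gives 4.1 kcal/mol for the 3-pyridyl member and 5.2 kcal/mol for the 3-furyl member: the 3-pyridyl member has the lower barrier, by 1.1 kcal/mol.

The barriers in a conductor-like polarizable continuum model of toluene are 6.3 kcal/mol for the 3-pyridyl member and 7.3 kcal/mol for the 3-furyl member, a gap of 1.0 kcal/mol: too close to call.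

With the change of medium the 3-pyridyl member's barrier moves by +2.2 kcal/mol and the 3-furyl member's by +2.1 kcal/mol: the gap (the 3-furyl member's barrier less the 3-pyridyl member's) goes from +1.1 kcal/mol to +1.0 kcal/mol and so moves by 0.1 kcal/mol.

Across 383 counted pairs of 291 reactions in this class, the same change of medium moves a barrier by 1.2 kcal/mol in the median and a pair's gap by 0.1 kcal/mol, sizes without sign; eight of ten gaps move by 0.3 kcal/mol or less; where the gap is called in the gas phase, in 134 pairs, the order holds in the conductor-like model of toluene in 121, turns in none and is too close to call in 13; this pair is among those counted.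

Where a further pair of the class comes in, take the gap in the gas phase as the estimate of the gap in the conductor-like model of toluene, usually to within 0.3 kcal/mol; a single barrier is another matter: its median move, 1.2 kcal/mol, is at least twice the gap's, 0.1 kcal/mol; how true the continuum model is lies outside these numbers.

This pair's gap moves by 0.1 kcal/mol, within the allowance of 0.3 kcal/mol; the pair's order, called in the gas phase, comes too close to call in the conductor-like model of toluene.

How often such an estimate holds was counted on some computed cases of the class; for further cases it may hold less often.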